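In `C#C/[C:1](=[N:9]/[OH:8])[CH3:3]` the carbon C1 carries three things: an ethynyl group, the methyl carbon C3 and the double bond to N9. N9 bears the hydroxyl group, O8 with H8. H3 is one of the hydrogens on C3.

Which bonds must change to reach `C#C[C:1](=[CH2:3])[N:9]=[O:8]` and `[H][H]`? C3-H3 breaks and O8-H8 breaks. H3-H8 forms, and the two hydrogens leave as a molecule of their own. In the skeleton that stays, C3-C1 rises to a double bond, C1-N9 drops to a single bond, and N9-O8 rises to a double bond. The ethynyl group on C1 is drawn the same on both sides.

What shape does the saddle point take? The reacting atoms C1, C3, H3, H8, O8 and N9 form a ring of six atoms there.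

How high is the barrier, and how does its value depend on the level at which the energy is evaluated? A convention is needed for that: the level is B3LYP-D3(BJ)/def2-SVP in the gas phase and the energies are given in electronic energy, unless something else is named; a barrier is counted from the minimum at the reactant end of the path. The saddle point and both minima were optimised at that level, and every other level is a single point on those structures.

What does leaving out the dispersion term in the energy do? The calculation finds that, in electronic energy in the gas phase, the change from B3LYP-D3(BJ)/def2-SVP to B3LYP/def2-SVP//B3LYP-D3(BJ)/def2-SVP raises the barrier, counted from the minimum at the reactant end of the path, by 1.1 kcal/mol.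

What does the next level do? Here, in electronic energy in the gas phase, the change from B3LYP-D3(BJ)/def2-SVP to M06-2X/def2-TZVP//B3LYP-D3(BJ)/def2-SVP raises the barrier, counted from the minimum at the reactant end of the path, by 8.1 kcal/mol.

And the remaining one? For it, in electronic energy in the gas phase, the change from B3LYP-D3(BJ)/def2-SVP to ωB97M-V/def2-TZVP//B3LYP-D3(BJ)/def2-SVP raises the barrier, counted from the minimum at the reactant end of the path, by 6.6 kcal/mol.

Where do the barriers themselves stand? Computed for this loss of dihydrogen, with the saddle point and the minima on both sides kept as optimised at B3LYP-D3(BJ)/def2-SVP, the barrier in electronic energy above the minimum at the reactant end of the path in the gas phase comes to 66.7 kcal/mol at B3LYP-D3(BJ)/def2-SVP, 67.8 kcal/mol at B3LYP/def2-SVP, 74.8 kcal/mol at M06-2X/def2-TZVP and 73.3 kcal/mol at ωB97M-V/def2-TZVP.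

What of the energy between the two ends of the path? The geometry's own level yields a reaction energy in electronic energy between the minima at the two ends of the path at B3LYP-D3(BJ)/def2-SVP in the gas phase that comes to 48.5 kcal/mol. Next comes a reaction energy in electronic energy between the minima at the two ends of the path at B3LYP/def2-SVP//B3LYP-D3(BJ)/def2-SVP in the gas phase that comes to 48.0 kcal/mol. The third level has a reaction energy in electronic energy between the minima at the two ends of the path at M06-2X/def2-TZVP//B3LYP-D3(BJ)/def2-SVP in the gas phase that comes to 50.2 kcal/mol. The series closes with a reaction energy in electronic energy between the minima at the two ends of the path at ωB97M-V/def2-TZVP//B3LYP-D3(BJ)/def2-SVP in the gas phase that comes to 49.4 kcal/mol.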